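Start with the bonds that form and break, and with the step itself: `[Au+:3]<-1(<-[P:7](c2c(-c3c(cccc3OC)OC)cccc2)(C2CCCCC2)C2CCCCC2)<-[C:2](C)#[C:4]1c1c(c(ccc1)NC([C@H]1NC(CC1)=O)=[O:6])[NH2:1]>>[Au:3]([C:4]1=[C:2]([NH2+:1]c2c1cccc2NC(=[O:6])[C@H]1NC(CC1)=O)C)<-[P:7](C1CCCCC1)(c1ccccc1-c1c(cccc1OC)OC)C1CCCCC1`. In the drawing C2-N1 forms, and Au3-C2 breaks. Behind energies and structures stands a neural network potential, OrbMol v2.

What sits on the metal? In the starting complex Au3 carries a dimethoxybiphenylyl dicyclohexylphosphine. The same gold atom holds the alkyne carbons C2 and C4 side-on. That alkyne carries a methyl group on C2 and a benzene ring on C4.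

Now walk around that benzene ring. The carbon next to the one bearing C4 holds the amino nitrogen N1, and H1 is one of the hydrogens on N1. The next ring carbon along carries an amide with carbonyl oxygen O6, and that amide ends on the stereocentre of a five-membered lactam ring, a part of the molecule where the drawing shows no change. What kind of step is this, then? The step is the closure of a five-membered ring by a neighbouring heteroatom on a gold-bound alkyne. What charge do you carry through it? The complex carries one positive charge overall, and no counterion was included. In the final drawing, C2, C4 and N1 all belong to a new ring fused to the benzene ring, C4 holds the gold, and N1 keeps H1 and bears the positive charge.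

The drawing leaves the timing open, and you can ask about it atom by atom. How far has N1 come at the top? C2-N1 moves from 2.30 Å at the top to 1.50 Å at the finish. Has the gold let go of C2 by then? At the top Au3-C2 comes to 2.70 Å; it is 2.30 Å at the outset and 3.06 Å at the finish. Where does the gold settle instead? Au3-C4 moves from 2.31 Å at the outset to 2.12 Å at the top and to 2.06 Å at the finish. The angle Au3-C4-C2 passes from 74° through 103° at the top to 127°. What becomes of the alkyne? At the top C4-C2 measures 1.25 Å; it is 1.22 Å at the outset and 1.34 Å at the finish. Does the phosphine stay in place on the gold? Au3-P7 is 2.30 Å at the outset, 2.30 Å at the top and 2.31 Å at the finish. The angle P7-Au3-C4 is 174° at the top and 178° at the finish. Does the amide take part along the way? The contact H1···O6 reads 1.9 Å at the top, against 2.0 Å at the outset and 1.8 Å at the finish.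

Now turn to the energies. OrbMol v2 was fitted to ωB97M-V/def2-TZVPD; a small network trained at that level on like steps corrected its electronic energies. The electronic energies hold no zero-point energy. The zero is the first minimum, with gas-phase electronic energy. From there you climb a 16.8 kcal/mol barrier. The path began from one initial conformer. And where do you end up? Counted from the start, the final form is 6.9 kcal/mol lower.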